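Let us stand at the board and read the groups off the drawing: `C[C:7](=O)[NH2:4].C/[N:8]=[CH:3]\C>>C[N:8]([CH:3](C)[C:7](C)=O)[NH2:4]`. On the left, C7 carries a methyl group, a carbonyl oxygen and the amino nitrogen N4. In the other molecule, C3 bears a methyl group and one hydrogen, N8 bears a methyl group, and a double bond joins C3 to N8. Now we look at the right-hand side. N4 sits on N8, and C7, still with its methyl group and its oxygen, sits on C3. So C3-C7 forms, N8-N4 forms, C7-N4 breaks and C3-N8 drops to a single bond. At the saddle point the reacting atoms C3, C7, N4 and N8 form a ring of four atoms.

The saddle point and the minima on both sides are optimised at B3LYP-D3(BJ)/def2-SVP, in the gas phase, and every other level here is a single point on those geometries. How high does this saddle point stand above the two molecules? And how far does that number differ from one level to another? Barriers are counted from the separated molecules; unless something else is named they are given in electronic energy, in the gas phase, at B3LYP-D3(BJ)/def2-SVP. For this step the calculation gives a barrier in electronic energy above the separated molecules at B3LYP-D3(BJ)/def2-SVP in the gas phase that comes to 73.7 kcal/mol.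

On the board next goes a barrier in electronic energy above the separated molecules at B3LYP/def2-SVP//B3LYP-D3(BJ)/def2-SVP in the gas phase that comes to 80.4 kcal/mol. Set against B3LYP-D3(BJ)/def2-SVP, B3LYP/def2-SVP//B3LYP-D3(BJ)/def2-SVP raises the barrier, counted from the separated molecules, by 6.7 kcal/mol, both in electronic energy in the gas phase. The next name on our list brings a barrier in electronic energy above the separated molecules at M06-2X/def2-TZVP//B3LYP-D3(BJ)/def2-SVP in the gas phase that comes to 81.1 kcal/mol. Set against B3LYP-D3(BJ)/def2-SVP, M06-2X/def2-TZVP//B3LYP-D3(BJ)/def2-SVP raises the barrier, counted from the separated molecules, by 7.4 kcal/mol, both in electronic energy in the gas phase. The final name comes with a barrier in electronic energy above the separated molecules at ωB97M-V/def2-TZVP//B3LYP-D3(BJ)/def2-SVP in the gas phase that comes to 79.7 kcal/mol. Set against B3LYP-D3(BJ)/def2-SVP, ωB97M-V/def2-TZVP//B3LYP-D3(BJ)/def2-SVP raises the barrier, counted from the separated molecules, by 6.0 kcal/mol, both in electronic energy in the gas phase.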